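The reaction as drawn is `FC(F)(F)O/[CH:5]=[CH:3]/[O:1][CH2:9][C:4]#[CH:6]>>FC(F)(F)O[C@H:5]([CH:6]=[C:4]=[CH2:9])[CH:3]=[O:1]`. The step drawn here, read from left to right, is a propargyl Claisen-type [3,3]-sigmatropic rearrangement to an allene.

On the left, C5 carries a trifluoromethoxy group and one hydrogen, and a double bond joins it to C3, which carries one hydrogen and O1. O1 links C3 to the methylene carbon C9, and C9 is bonded to C4, the inner carbon of a terminal alkyne whose end carbon, C6, bears one hydrogen. The reactant is an open-chain ether, with a propargyl group and a substituted vinyl group on O1. The product on the right is an aldehyde that is also an allene. The new bond is C5-C6, between the carbon bearing the trifluoromethoxy group and the end carbon of the alkyne. The bond that is gone is O1-C9, and C9 becomes the methylene end of the allene chain C6, C4, C9. C3-O1 rises to a double bond, giving the carbonyl group, and C5-C3 drops to a single bond. C9-C4 rises to a double bond. C4-C6, a triple bond on the left, is a double bond on the right. In the product, C5 bears hydrogen, the trifluoromethoxy group, C3 and C6, and it is drawn as a stereocentre with one configuration.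

Reaction energies are differences between the reactant and the product, each at its lowest located minimum; the comparison is of electronic energies in the gas phase; both levels are run on one set of geometries, from B3LYP-D3(BJ)/def2-SVP. The reaction energy of this step is -23.5 kcal/mol at B3LYP/def2-SVP, -25.0 kcal/mol at B3LYP-D3(BJ)/def2-SVP: the reaction energy shifts by -1.5 kcal/mol. For this class (197 counted steps), shifts run from -3.2 kcal/mol to -0.1 kcal/mol in eight cases of ten, with a median of -1.7 kcal/mol; this step, one of those counted, lies inside that span. As to a further step of the class, take 1.7 kcal/mol off its reaction energy at B3LYP/def2-SVP to estimate the one at B3LYP-D3(BJ)/def2-SVP, usually to within 1.6 kcal/mol, that span's farthest reach from its median; what the margin covers is the shift's spread among the counted steps, not the error of either level. For this step the rule yields -23.5 kcal/mol less 1.7 kcal/mol, that is -25.2 kcal/mol; the calculation at B3LYP-D3(BJ)/def2-SVP has -25.0 kcal/mol, 0.2 kcal/mol away, inside the margin.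

How often such an estimate holds was counted on some computed cases of the class; for further cases it may hold less often.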